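`CO[c:8]1c(=O)o[cH:3][cH:9][cH:4]1.FC(F)(F)[C:6]#[CH:7]>>CO[C@@:8]12C(=O)O[C@@H:3]([CH:9]=[CH:4]1)[C:6](C(F)(F)F)=[CH:7]2`

`O=c1o[cH:3][cH:9][cH:4][c:8]1C(F)(F)F.FC(F)(F)[C:6]#[CH:7]>>O=C1O[C@H:3]2[CH:9]=[CH:4][C@:8]1(C(F)(F)F)[CH:7]=[C:6]2C(F)(F)F`

As drawn, from left to right, either reaction is a Diels-Alder reaction of a 2-pyrone with an alkyne.

The single change between the two structures is the group on C8: the methoxy member carries a methoxy group there, and the trifluoromethyl member carries a trifluoromethyl group. Everything else in the two drawings is common to both. Each pyrone is a six-membered unsaturated lactone ring. Going round it from C8, the ring atoms are the carbonyl carbon, the ring oxygen, C3, C9 and C4, and the ring closes back onto C8. C8 and C3 are the two ends of the diene. The partner in both members is one and the same alkyne, with a trifluoromethyl group on C6 and a hydrogen on C7.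

Two bonds form, C8-C7 and C3-C6, and no bond breaks as drawn. C4-C9 rises to a double bond, while C8-C4 and C9-C3 each drop to a single bond. C7-C6, a triple bond in the alkyne, is a double bond in the product. The changed group sits directly on a reacting atom: C8 gains the new bond to C7 and stays bonded to the carbonyl carbon.

Each product is a bicyclic lactone with C8 and C3 as its bridgeheads. Three bridges link them: the lactone unit, the C4-C9 double bond and the C7-C6 double bond. The varied group remains on bridgehead C8, and the alkyne's trifluoromethyl group remains on C6, next to bridgehead C3.

The kind of energy and the medium stay the same throughout: electronic energy, in the gas phase; each structure is the one optimised at B3LYP-D3(BJ)/def2-SVP, whatever the level of its energy; both members' barriers are counted from the separated molecules; at 1.0 kcal/mol or less a gap counts as too close to call. At B3LYP-D3(BJ)/def2-SVP the calculation gives 12.5 kcal/mol for the methoxy member and 14.3 kcal/mol for the trifluoromethyl member; between the two lies a gap of 1.8 kcal/mol, the methoxy member being the lower. For the methoxy member the barrier at B3LYP-D3(BJ)/def2-TZVP is 17.0 kcal/mol, for the trifluoromethyl member it is 19.0 kcal/mol; the gap is 2.0 kcal/mol, and the lower barrier is the methoxy member's. From B3LYP-D3(BJ)/def2-SVP to B3LYP-D3(BJ)/def2-TZVP the methoxy member's barrier moves by +4.5 kcal/mol and the trifluoromethyl member's by +4.7 kcal/mol; the trifluoromethyl member's barrier less the methoxy member's makes a gap of +1.8 kcal/mol before the change and of +2.0 kcal/mol after, a move of 0.2 kcal/mol. For the 533 pairs counted in this class, which 315 reactions make up, a barrier's move has a median size of 3.7 kcal/mol, a gap's move one of 0.5 kcal/mol, and eight of ten gaps move by no more than 1.0 kcal/mol; the order that is called at B3LYP-D3(BJ)/def2-SVP, in 344 pairs, stands at B3LYP-D3(BJ)/def2-TZVP in 296, is turned round in none and is too close to call in 48; this pair is among those counted. If a further pair of this class is in question, the gap at B3LYP-D3(BJ)/def2-TZVP is estimated as the gap at B3LYP-D3(BJ)/def2-SVP, plus or minus 1.0 kcal/mol in eight cases of ten; the barriers themselves move at least twice as far: 3.7 kcal/mol in the median against 0.5 kcal/mol; these numbers leave aside how near either level comes to the truth. Here the gap moves by 0.2 kcal/mol, which is within the allowance of 1.0 kcal/mol; the methoxy member has the lower barrier at B3LYP-D3(BJ)/def2-SVP and at B3LYP-D3(BJ)/def2-TZVP alike: the order holds.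

How often such an estimate holds was counted on some computed cases of the class; for further cases it may hold less often.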